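I start with the drawing: `[N-:2]=[N+:9]=[O:3].FC(F)C[C:1]#[CH:8]>>FC(F)C[c:1]1[o:3][n:9][n:2][cH:8]1`. On the left stands nitrous oxide, three atoms in a row. O3 is one end and carries no formal charge. N9 is the centre and carries the formal plus charge. N2 is the other end and carries the formal minus charge. Nothing else is attached to these three atoms. The other partner is `[CH:8]#[C:1]CC(F)F`. C1-C8 is its triple bond. C8 is the terminal alkyne carbon and bears one hydrogen. C1 is the inner alkyne carbon and bears a methylene group. That methylene leads to a carbon with two fluorines and one hydrogen. The fluorines sit on the second carbon out from C1.

As drawn, from left to right, this step is a 1,3-dipolar cycloaddition of nitrous oxide to an alkyne.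

Now I read the right side, `FC(F)C[c:1]1[cH:8][n:2][n:9][o:3]1`. It holds a ring of five atoms: two carbons, one oxygen, two nitrogens. Going round, I meet C1, O3, N9, N2, C8, and then C1 again. The drawing pairs O3 with C1 and N2 with C8. Two bonds form: O3-C1 and N2-C8. C1 keeps its side chain and C8 keeps its hydrogen. N9 gets no new partner.

I have the bonds. Now I need numbers, and I fix their terms. Unless something else is named, an energy here is an electronic energy at B3LYP-D3(BJ)/def2-SVP in the gas phase and a barrier is counted from the complex of the two partners. Charges are IAO charges and bond orders are Wiberg bond orders in the IAO basis.

I follow the path from the reactant end. The atoms to watch are O3 and C1, then N2 and C8. Once 26% of the stretch of the path in which the bonds change lies behind, the electronic energy at B3LYP-D3(BJ)/def2-SVP in the gas phase has come to 26.1 kcal/mol above the complex of the two partners; O3-C1 measures 2.21 Å (bond order 0.21), N2-C8 measures 2.09 Å (0.30).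

Where does the transition state lie? The transition state is reached at 33% of the stretch of the path in which the bonds change. How high is it? The calculation gives a barrier of 26.8 kcal/mol at B3LYP-D3(BJ)/def2-SVP in the gas phase, in electronic energy, above the complex of the two partners. Beside that stands a barrier of 31.1 kcal/mol at ωB97M-V/def2-TZVP//B3LYP-D3(BJ)/def2-SVP in the gas phase, in electronic energy, above the complex of the two partners. How far have the two forming bonds come there? At the transition state the two forming bonds stand, on average, at 27% of their change in bond order; under 40% counts as early and over 60% as late, so it is early; the per cent of the stretch measures something else, the place on the way. Along the path the bonds change in one stage.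

I go on and keep my eye on O3 with C1 and N2 with C8. Once 52% of the stretch of the path in which the bonds change lies behind, the electronic energy at B3LYP-D3(BJ)/def2-SVP in the gas phase has come to 19.6 kcal/mol above the complex of the two partners; O3-C1 measures 1.97 Å (bond order 0.50), N2-C8 measures 1.78 Å (0.71). At 52% of that stretch the path is not yet at its end: the energy there lies 61.6 kcal/mol above the minimum at the product end of the path. The whole step comes with a -42.0 kcal/mol reaction energy at B3LYP-D3(BJ)/def2-SVP in the gas phase, in electronic energy, between the minima at the two ends of the path.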